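Let me start with what the forecaster had on the desk. It could see the drawn structures, the bonds that change, the level and the medium. It could see no number from the calculation. You are in the same position for the moment, so read the structures with me.

The step as drawn runs `COc1ccccc1[CH2:6][C:2](=[O:5])[N-:7][Cl:9]>>COc1ccccc1[CH2:6][N:7]=[C:2]=[O:5].[Cl-:9]`. As drawn, from left to right, this step is a Hofmann rearrangement of an N-haloamide anion to an isocyanate and a halide ion.

What do you find on the left? C2 is a carbonyl carbon, double-bonded to O5. It carries the methylene carbon C6 on one side and N7 on the other. N7 bears the negative formal charge and is bonded to Cl9. C6 is attached to a benzene ring, and a methoxy group stands on the neighbouring ring carbon. What has to change? C6-N7 forms, C6-C2 breaks and N7-Cl9 breaks, and Cl9 leaves as chloride. On the right, N7 stands between C6 and C2, and C2-N7 rises to a double bond.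

How high should the climb be? The forecaster reasoned that the benzylic carbon would carry partial positive character reasonably well, because the ring could share it. It reasoned that the methoxy group would help, but that its ortho position would limit the effect. The forecaster thought that chloride would be a poorer leaving group than bromide. From these points the forecaster inferred a figure for the barrier.

And what should the transition state look like? The forecaster pictured C6 roughly midway between C2 and N7. It expected C6-C2 to be stretched yet still present. It expected C6-N7 to be the longer of the two, because the migration should lag a little behind the loss of chloride. The forecaster concluded that both distances would be intermediate, and that the transition state should be central.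

Now you can turn to the calculation, and the energy comes up at once. Energies are given in electronic energy at ωB97M-V/def2-TZVP//B3LYP-D3(BJ)/ma-def2-SVP (with p functions on hydrogen) in a conductor-like polarizable continuum model of water, unless something else is named, and a barrier is counted from the minimum at the reactant end of the path; the geometries were optimised in that medium too. For this step the calculation gives a barrier of 21.4 kcal/mol in electronic energy above the minimum at the reactant end of the path at ωB97M-V/def2-TZVP//B3LYP-D3(BJ)/ma-def2-SVP (with p functions on hydrogen) in a conductor-like polarizable continuum model of water. The blind forecast of 24.0 kcal/mol for the barrier in electronic energy above the minimum at the reactant end of the path at ωB97M-V/def2-TZVP//B3LYP-D3(BJ)/ma-def2-SVP (with p functions on hydrogen) in a conductor-like polarizable continuum model of water was 2.6 kcal/mol too high. The step as a whole comes with a reaction energy of -36.7 kcal/mol in electronic energy between the minima at the two ends of the path at ωB97M-V/def2-TZVP//B3LYP-D3(BJ)/ma-def2-SVP (with p functions on hydrogen) in a conductor-like polarizable continuum model of water.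

What sits at the top of the climb? The optimised structure there has a single imaginary frequency of 431i cm-1. Take the opening bond, and you have a C6-C2 distance of 1.55 Å at the reactant end of the path and a C6-C2 distance of 1.75 Å at the transition state. The forecast of 1.95 Å for C6-C2 was 0.20 Å too long. For the new bond, you have a C6-N7 distance of 1.45 Å at the product end of the path and a C6-N7 distance of 2.15 Å at the transition state. The forecast of 2.15 Å for C6-N7 was exactly right, which counts as a hit. And the bond to the leaving atom? There you find an N7-Cl9 distance of 1.82 Å at the reactant end of the path and an N7-Cl9 distance of 2.42 Å at the transition state.

Distances alone leave you with a question: how far has each bond come? For that you need a yardstick, and here the bond orders are of Wiberg's kind, in the IAO basis and the charges are IAO charges, at B3LYP-D3(BJ)/ma-def2-SVP (with p functions on hydrogen). Look at the leaving atom, which appears as Cl9 with a charge of -0.15 e at the reactant end of the path and as Cl9 with a charge of -0.71 e at the transition state. The atom it departs from appears as N7 with a charge of -0.54 e at the reactant end of the path and as N7 with a charge of -0.35 e at the transition state.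

What about the bonds themselves? The three on our list carry a bond order of 0.22 for C6-N7, a bond order of 0.56 for C6-C2 and a bond order of 0.32 for N7-Cl9. Around the carbonyl carbon you see a bond order of 1.75 for C2-N7 and a bond order of 1.59 for C2-O5.

Which atoms move in the imaginary mode? N7-Cl9 makes up 49% of the stretching of the three forming and breaking bonds in the imaginary mode, C6-C2 makes up 38% of the stretching of the three forming and breaking bonds in the imaginary mode, and C6-N7 makes up 13% of the stretching of the three forming and breaking bonds in the imaginary mode.

Now put each bond on its own scale. C6-N7 has covered 22% of the way to its product bond order at the transition state, C6-C2 has covered 39% of the way to its product bond order, and N7-Cl9 has covered 65% of the way to its product bond order. The three forming and breaking bonds have made 42% of their change in bond order on average. Along the path the bonds change in one stage. The blind forecast that the transition state would be central holds: this is a central transition state.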